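What does "the barrier" of this step mean, when one saddle point can be quoted as several different numbers?

Start with the step as drawn: `CC[C:7]#[N+:9][N-:1]c1ccccc1.C[C:6]#[CH:5]>>CC[c:7]1[n:9][n:1](-c2ccccc2)[c:6](C)[cH:5]1`. In the left-hand molecule, C7 carries an ethyl group and has a triple bond to N9. N9 carries the formal positive charge and is joined to N1, which carries the formal negative charge and a phenyl group. In the alkyne, C6 carries a methyl group and C5 carries a hydrogen. Two bonds form, C7-C5 and N1-C6. The product has a five-membered ring with three substituents: ethyl, methyl and phenyl.

As drawn, from left to right, this step is a 1,3-dipolar cycloaddition of a nitrile imine to an alkyne.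

What would one expect from these structures? The forecaster reasoned that a nitrile imine was a reactive dipole of high energy. The methyl group on C6 should slow the approach slightly, and the phenyl group on N1 should spread the dipole out somewhat. It reasoned from these points to one figure for the barrier. For the energy of the whole step, the forecaster reasoned that a triple bond and a cumulated dipole would give way to two sigma bonds and an aromatic ring. It expected that ring to add further to the energy released.

Your question needs a convention before any number can be quoted. Unless something else is named, an energy here is an electronic energy at ωB97M-V/def2-TZVP on geometries from B3LYP-D3(BJ)/def2-SVP in the gas phase and a barrier is counted from the separated molecules. Counted this way, the saddle point of this step has a 7.4 kcal/mol barrier in electronic energy above the separated molecules at ωB97M-V/def2-TZVP//B3LYP-D3(BJ)/def2-SVP in the gas phase. The blind forecast of 12.0 kcal/mol for the barrier in electronic energy above the separated molecules at ωB97M-V/def2-TZVP//B3LYP-D3(BJ)/def2-SVP in the gas phase turned out 4.6 kcal/mol too high.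

Now keep the geometries and change the method alone. On the geometries optimised at B3LYP-D3(BJ)/def2-SVP, the saddle point's and those of the minima on both sides, the barrier in electronic energy above the separated molecules in the gas phase comes to 3.7 kcal/mol at B3LYP-D3(BJ)/def2-SVP, 8.8 kcal/mol at M06-2X/def2-TZVP, 7.4 kcal/mol at ωB97X-D/6-311+G(d,p), 6.7 kcal/mol at ωB97X-D/def2-SVP and 7.4 kcal/mol at ωB97M-V/def2-TZVP.

Each of these can also be read as a shift. Set against B3LYP-D3(BJ)/def2-SVP, M06-2X/def2-TZVP//B3LYP-D3(BJ)/def2-SVP raises the barrier, counted from the separated molecules, by 5.1 kcal/mol; both barriers are in electronic energy in the gas phase. Next, set against B3LYP-D3(BJ)/def2-SVP, ωB97X-D/6-311+G(d,p)//B3LYP-D3(BJ)/def2-SVP raises the barrier, counted from the separated molecules, by 3.7 kcal/mol; both barriers are in electronic energy in the gas phase. Likewise, set against B3LYP-D3(BJ)/def2-SVP, ωB97X-D/def2-SVP//B3LYP-D3(BJ)/def2-SVP raises the barrier, counted from the separated molecules, by 3.0 kcal/mol; both barriers are in electronic energy in the gas phase.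

Where does the step lead? The calculation gives a reaction energy of -102.5 kcal/mol in electronic energy between the minima at the two ends of the path at ωB97M-V/def2-TZVP//B3LYP-D3(BJ)/def2-SVP in the gas phase. The same minima show a reaction energy of -98.9 kcal/mol in electronic energy between the minima at the two ends of the path at B3LYP-D3(BJ)/def2-SVP in the gas phase. The step also has a reaction energy of -106.8 kcal/mol in electronic energy between the separate, relaxed molecules of the two sides at ωB97M-V/def2-TZVP//B3LYP-D3(BJ)/def2-SVP in the gas phase. The blind forecast of -78.0 kcal/mol for the reaction energy in electronic energy between the separate, relaxed molecules of the two sides at ωB97M-V/def2-TZVP//B3LYP-D3(BJ)/def2-SVP in the gas phase turned out 28.8 kcal/mol too high.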